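Read off the groups in `Clc1cccc(/[CH:9]=[CH:7]/[CH2:4][N:8]=[N+:6]=[N-:5])c1>>Clc1cccc([C@H:9]([N:5]=[N+:6]=[N-:8])[CH:7]=[CH2:4])c1`: C9 carries an aryl ring with a chlorine meta to the chain, C4 is a methylene carbon carrying the azide group through N8, and C7 sits between them with one hydrogen. As drawn, from left to right, this step is a [3,3]-sigmatropic shift of an allylic azide (Winstein rearrangement).

On the left the molecule has a chain of three carbons: C9 and C7 share a trans double bond, with the aryl ring directly on that double bond, and C7 is singly bonded to C4. The azide runs N8, N6, N5 from C4, with the formal plus charge on N6 and the formal minus charge on terminal N5. On the right stands an isomer: C9 is a saturated carbon bearing one hydrogen, the aryl ring, the azide and a vinyl group, four different groups, and the drawing gives it one configuration. The vinyl group is C7 and C4, with C4 as its methylene end, and C9 separates it from the ring. The new bond is N5-C9. N8-C4 is lost. C4-C7 rises to a double bond, and C7-C9 drops to a single bond. The azide hangs from C9 through N5, and N8 is its terminal nitrogen, with the formal minus charge.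

Reaction energies are differences between the reactant and the product, each at its lowest located minimum; all energies are electronic energies in the gas phase; one set of geometries, optimised at B3LYP-D3(BJ)/def2-SVP, serves both levels. This step's reaction energy is 4.3 kcal/mol at B3LYP-D3(BJ)/def2-SVP and 2.5 kcal/mol at ωB97M-V/def2-TZVP; the shift is -1.8 kcal/mol. Over 108 counted steps of this class, the shift has a median of -1.6 kcal/mol, eight of ten from -2.5 kcal/mol to -0.5 kcal/mol; this step is among those counted and lies inside that span. For a further step in this class, its reaction energy at B3LYP-D3(BJ)/def2-SVP less 1.6 kcal/mol stands for the one at ωB97M-V/def2-TZVP; the margin is 1.1 kcal/mol, as far as that span reaches from the median; it is the shift's spread that the margin measures: how near either level comes to the true value is another matter. Applied to this step, the rule turns 4.3 kcal/mol into 2.7 kcal/mol (less 1.6 kcal/mol); at ωB97M-V/def2-TZVP the calculation gives 2.5 kcal/mol; 0.2 kcal/mol apart, inside the margin.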